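Which groups sit on the reacting atoms can be read straight from the drawing: `C/[N:3]=[N+:4](\C)[N-:2]C(=O)CC#N.CO[C:1]#[CH:9]>>CO[C:1]1=[CH:9][N:3](C)[N:4](C)[N:2]1C(=O)CC#N`.

As drawn, from left to right, this step is a 1,3-dipolar cycloaddition of an azimine to an alkyne.

What stands on the left? The azimine is an open chain of three nitrogens, N3, N4 and N2. N3 carries a methyl group and a double bond to N4. N4 carries a second methyl group and the formal positive charge. N2 carries the formal negative charge and an acyl group, whose carbonyl carbon is joined to a methylene carbon bearing a cyano group. The alkyne has a methoxy group on C1 and a hydrogen on C9, with a triple bond between these two carbons.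

What stands on the right? One neutral molecule, with a ring of five atoms in the order C1, C9, N3, N4, N2.

Which bonds are new, and which are gone? Two bonds form. N3-C9 joins the methyl-bearing end of the chain to the hydrogen-bearing carbon, and N2-C1 joins the acyl-bearing end to the methoxy-bearing carbon. N3-N4 drops to a single bond, and C9-C1 drops to a double bond. No bond breaks, and neither formal charge remains.

The geometries come from B3LYP-D3(BJ)/def2-SVP and stay the same at both levels; electronic energies in the gas phase are used throughout; by reaction energy is meant the difference between the separate, relaxed molecules of the two sides. From B3LYP/def2-SVP to B3LYP-D3(BJ)/def2-SVP this step's reaction energy goes from -60.4 kcal/mol to -67.2 kcal/mol; the shift is -6.8 kcal/mol. Within the class, over 413 counted steps, the median shift is -8.1 kcal/mol, with eight of ten between -9.8 kcal/mol and -6.8 kcal/mol; this step, one of those counted, lies at the upper end of that span. For a further step in this class, take 8.1 kcal/mol off its reaction energy at B3LYP/def2-SVP to estimate the one at B3LYP-D3(BJ)/def2-SVP, allowing 1.7 kcal/mol, as far as that span reaches from the median; that margin is on the change of level alone. This step by the rule: -60.4 kcal/mol less 8.1 kcal/mol comes to -68.5 kcal/mol; at B3LYP-D3(BJ)/def2-SVP the calculation gives -67.2 kcal/mol; the difference, 1.3 kcal/mol, is inside the margin.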